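We start with the ring of four atoms that the reacting atoms form at the saddle point of `C[CH:4]=[O:2].C[C:8](O)=[C:5](C)C>>C[C@@H:4]1[O:2][C@:8](C)(O)[C:5]1(C)C`: C4 joined to O2, O2 to C8, C8 to C5 and C5 back to C4. Let us read the board from the left. `C[CH:4]=[O:2]` brings C4 and O2, double-bonded to each other, with a methyl group and a hydrogen on C4. `C[C:5](C)=[C:8](C)O` brings C8 and C5, also double-bonded; C8 carries a hydroxyl group and a methyl group, and C5 carries two methyl groups. On the right stands `C[C@@H:4]1[O:2][C@:8](C)(O)[C:5]1(C)C`, in which C4, O2, C8 and C5 make up a four-membered ring. Two bonds form, C5-C4 and C8-O2. C8-C5 drops to a single bond, and C4-O2 drops to a single bond as well.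

The saddle point and the minima on both sides are optimised at B3LYP-D3(BJ)/def2-SVP in the gas phase, and each other level we discuss is a single point on those geometries. How high is the barrier to this ring, and how far does that number differ from one level to the next? Which way does each shift go? Energies are given in electronic energy at B3LYP-D3(BJ)/def2-SVP in the gas phase, unless something else is named, and a barrier is counted from the separated molecules.

We take the shifts before the barriers, and the levels in the order of their names: the level that shares its basis set with the geometry's own level, then the two that use another basis set. Staying with the basis set of the geometries, going from B3LYP-D3(BJ)/def2-SVP to B3LYP/def2-SVP//B3LYP-D3(BJ)/def2-SVP, in electronic energy in the gas phase, raises the barrier, counted from the separated molecules, by 7.9 kcal/mol. On the other basis set, going from B3LYP-D3(BJ)/def2-SVP to M06-2X/def2-TZVP//B3LYP-D3(BJ)/def2-SVP, in electronic energy in the gas phase, raises the barrier, counted from the separated molecules, by 2.0 kcal/mol. On that same basis set, going from B3LYP-D3(BJ)/def2-SVP to ωB97M-V/def2-TZVP//B3LYP-D3(BJ)/def2-SVP, in electronic energy in the gas phase, moves the barrier, counted from the separated molecules, by 0.0 kcal/mol, which counts as about the same.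

And the height of the saddle point above the two molecules at each level, starting from the geometry's own? The barrier in electronic energy above the separated molecules in the gas phase, always with the saddle point and the minima on both sides as optimised at B3LYP-D3(BJ)/def2-SVP, comes to 39.0 kcal/mol at B3LYP-D3(BJ)/def2-SVP, 46.9 kcal/mol at B3LYP/def2-SVP, 41.0 kcal/mol at M06-2X/def2-TZVP and 39.1 kcal/mol at ωB97M-V/def2-TZVP.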